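What happens in `O=[S@@:8]1[CH2:2][CH:1]=[CH:4][C@H:5](C2CCC2)[O:7]1>>O=[S:8]=[O:7].C1CC(/[CH:5]=[CH:4]/[CH:1]=[CH2:2])C1`, and what allowance does the barrier of this step need?

Begin with the groups on the reacting atoms. C5 bears a cyclobutyl group and one hydrogen, and it is a stereocentre as drawn. S8 bears an exocyclic oxygen through a double bond, and it is a stereocentre too. C2 is a methylene carbon between S8 and C1. C1 and C4 each bear one hydrogen and share the carbon-carbon double bond of the ring. That ring has six members: S8, C2, C1, C4, C5 and O7.

The step drawn here, read from left to right, is a retro-hetero-Diels-Alder loss of sulfur dioxide from a sultine to a diene.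

Now take the bonds. C2-S8 breaks, and C5-O7 breaks. C1-C4 drops to a single bond. C2-C1 rises to a double bond, and C4-C5 rises to a double bond. O7-S8 rises to a double bond as well. The ring is gone: O7 is now bonded to S8 alone in `O=S=O`, and the diene `[CH2:2]=[CH:1]/[CH:4]=[CH:5]/C1CCC1` ends in a methylene at C2 and bears the cyclobutyl group at C5, trans to C1 across the new double bond.

Electronic energies in the gas phase, barriers from the reactant at its lowest located minimum; both levels on geometries from B3LYP-D3(BJ)/def2-SVP.

-0.4 kcal/mol: by so much this step's barrier moves from M06-2X/def2-TZVP, 23.1 kcal/mol, to ωB97M-V/def2-TZVP, 22.7 kcal/mol.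

Over 324 steps of the class, computed alike, that change has a median of -0.2 kcal/mol; its middle eight tenths run from -0.8 kcal/mol to +0.4 kcal/mol: this step lies inside that span.

A small median move, -0.2 kcal/mol: the allowance is what to mind; what carries over to a next step computed alike is the barrier at M06-2X/def2-TZVP plus the class's median, with an allowance of 0.6 kcal/mol, as an estimate of the barrier at ωB97M-V/def2-TZVP: in the class itself that held for eight of ten or more of the steps.

For this step the sum of 23.1 kcal/mol and the median is 22.9 kcal/mol; the barrier at ωB97M-V/def2-TZVP is 22.7 kcal/mol, 0.2 kcal/mol away, within the allowance; without the median the distance is 0.4 kcal/mol.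

This step is one of the 324 steps counted.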